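In `CCc1cccc([C:7]#[N+:8][S-:2])c1` the reacting chain has three atoms. C7 carries an ethyl-substituted phenyl ring and is joined by a triple bond to N8, which bears a formal positive charge. N8 is bonded to S2, which bears a formal negative charge and no substituent. One end of the chain therefore carries an aryl group and the other is bare. In `Br[C:4]#[CH:6]` the triple bond joins C4, which bears bromine, to C6, which bears hydrogen. Either end of the chain can meet either end of this triple bond. Both products contain a five-membered ring holding one nitrogen and one sulfur.

The fork lies in the orientation of the two partners. On the path named substituted carbon at carbon, `CCc1cccc([C:7]#[N+:8][S-:2])c1.Br[C:4]#[CH:6]>>CCc1cccc(-[c:7]2[n:8][s:2][cH:6][c:4]2Br)c1`, the C7-C4 bond forms and the S2-C6 bond forms. Bromine in `CCc1cccc(-[c:7]2[n:8][s:2][cH:6][c:4]2Br)c1` stands on the ring carbon bonded to C7. On the path named substituted carbon at sulfur, `CCc1cccc([C:7]#[N+:8][S-:2])c1.Br[C:4]#[CH:6]>>CCc1cccc(-[c:7]2[n:8][s:2][c:4](Br)[cH:6]2)c1`, the C7-C6 bond forms and the S2-C4 bond forms. Bromine in `CCc1cccc(-[c:7]2[cH:6][c:4](Br)[s:2][n:8]2)c1` stands on the ring carbon bonded to S2.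

The forecaster reasoned that a substituent on an alkyne carbon meeting C7 would be forced toward the aryl ring. It reasoned that the bare sulfur end would take the bromine-bearing carbon far more comfortably. The forecaster thought that bromine would donate lone-pair density into the triple bond and push the larger unoccupied-orbital coefficient onto C6, which is probably mistaken, since such donation puts the larger occupied-orbital coefficient there instead. It argued that C7 would be the electrophilic end of the dipole and would reach for C6, and that soft sulfur would pair with soft C4. The forecaster expected that the substituted carbon at sulfur path would have the lower barrier.

Barriers are counted from the separated molecules; unless something else is named they are given in electronic energy, in the gas phase, at ωB97M-V/def2-TZVP//B3LYP-D3(BJ)/def2-SVP. The blind forecast that the substituted carbon at sulfur path would have the lower barrier does not hold: the barrier in electronic energy above the separated molecules at ωB97M-V/def2-TZVP//B3LYP-D3(BJ)/def2-SVP in the gas phase on the substituted carbon at sulfur path, 11.9 kcal/mol, and that on the substituted carbon at carbon path, 11.0 kcal/mol, are about the same. The barrier in electronic energy above the separated molecules at ωB97M-V/def2-TZVP//B3LYP-D3(BJ)/def2-SVP in the gas phase of the substituted carbon at carbon path and that of the substituted carbon at sulfur path lie 0.9 kcal/mol apart, which counts as about the same. The substituted carbon at carbon path and the substituted carbon at sulfur path lie too close to name a winner.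

The next question is how far the new bonds have come at each saddle point, and here by bond order is meant the Wiberg bond order in the IAO basis, at B3LYP-D3(BJ)/def2-SVP. The substituted carbon at carbon path is making C7-C4 and S2-C6: C7-C4 stands at 17% of its change in bond order at the transition state of the substituted carbon at carbon path, and S2-C6 stands at 21% of its change in bond order. Read side by side, S2-C6 and C7-C4 are about equally far along at the transition state of the substituted carbon at carbon path.

The substituted carbon at sulfur path has its own pair, C7-C6 and S2-C4: C7-C6 stands at 18% of its change in bond order at the transition state of the substituted carbon at sulfur path, and S2-C4 stands at 17% of its change in bond order. For this pair, C7-C6 and S2-C4 are about equally far along at the transition state of the substituted carbon at sulfur path.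

Setting the two paths next to each other on this measure, the mean share of their change in bond order that the two forming bonds have made at the transition state of the substituted carbon at sulfur path, 17%, and that at the transition state of the substituted carbon at carbon path, 19%, are about the same. The transition state is early in both paths. The paths can also be set side by side by synchronicity: the synchronicity at the transition state of the substituted carbon at sulfur path, 0.97, is larger than that at the transition state of the substituted carbon at carbon path, 0.89.

The two products are isomers, and for the overall change the reaction energy in electronic energy between the separate, relaxed molecules of the two sides at ωB97M-V/def2-TZVP//B3LYP-D3(BJ)/def2-SVP in the gas phase on the substituted carbon at sulfur path, -90.0 kcal/mol, and that on the substituted carbon at carbon path, -89.8 kcal/mol, are about the same. A final comparison returns to the barriers: the barrier in electronic energy above the separated molecules at B3LYP-D3(BJ)/def2-SVP in the gas phase on the substituted carbon at sulfur path, 8.0 kcal/mol, and that on the substituted carbon at carbon path, 7.2 kcal/mol, are about the same.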